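Student: Which of the several numbers is "the barrier" of this step?

Tutor: Begin with the groups on the reacting atoms in the drawing, `CN(C)C(=O)[C:8]#[N+:1][N-:5]C.C/[CH:4]=[N:9]/C>>CN(C)C(=O)[C:8]1=[N:1][N:5](C)[C@@H:4](C)[N:9]1C`. C8 bears the dimethylamide group and N5 a methyl group, while N1 bears no group and stands between them. In the partner, C4 bears a methyl group and a hydrogen, and N9 bears a methyl group. Two bonds form, C8-N9 and N5-C4, and they close a ring of five atoms. N9-C4 drops to a single bond, and C8-N1 drops from a triple to a double bond.

As drawn, from left to right, this step is a 1,3-dipolar cycloaddition of a nitrile imine to an imine.

The saddle point of this step is one structure. So what do we ask about it? How high does it stand, in which kind of energy, and above which starting point?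

What follows is electronic energy at ωB97M-V/def2-TZVP on geometries from B3LYP-D3(BJ)/def2-SVP in the gas phase, with each barrier counted from the separated molecules, wherever nothing else is named. On that footing the step has an 8.1 kcal/mol barrier in electronic energy above the separated molecules at ωB97M-V/def2-TZVP//B3LYP-D3(BJ)/def2-SVP in the gas phase. Zero-point energy comes in next, and the step shows a 9.3 kcal/mol barrier in electronic energy with zero-point energy above the separated molecules at ωB97M-V/def2-TZVP//B3LYP-D3(BJ)/def2-SVP in the gas phase.

The enthalpy of activation is the enthalpy of the saddle point minus the enthalpy of the starting point, with the thermal energy of vibration, rotation and translation included. For this quantity the calculation arrives at an 8.8 kcal/mol barrier in enthalpy above the separated molecules at ωB97M-V/def2-TZVP//B3LYP-D3(BJ)/def2-SVP in the gas phase.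

Free energy is the next kind, and here the step has a 22.3 kcal/mol barrier in free energy (harmonic, 1 atm) above the separated molecules at ωB97M-V/def2-TZVP//B3LYP-D3(BJ)/def2-SVP in the gas phase. Change the treatment of the low modes, and the step has a 22.7 kcal/mol barrier in free energy (low modes after Grimme, 1 atm) above the separated molecules at ωB97M-V/def2-TZVP//B3LYP-D3(BJ)/def2-SVP in the gas phase. The standard state comes next, with a 20.4 kcal/mol barrier in free energy (harmonic, 1 M) above the separated molecules at ωB97M-V/def2-TZVP//B3LYP-D3(BJ)/def2-SVP in the gas phase. Both changes in place give a 20.8 kcal/mol barrier in free energy (low modes after Grimme, 1 M) above the separated molecules at ωB97M-V/def2-TZVP//B3LYP-D3(BJ)/def2-SVP in the gas phase.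

Everything so far counts from the two partners apart. What about the complex that they form? From that zero the step has a 14.7 kcal/mol barrier in electronic energy above the complex of the two partners at ωB97M-V/def2-TZVP//B3LYP-D3(BJ)/def2-SVP in the gas phase. Its free-energy counterpart is a 17.5 kcal/mol barrier in free energy (harmonic, 1 M) above the complex of the two partners at ωB97M-V/def2-TZVP//B3LYP-D3(BJ)/def2-SVP in the gas phase.

How far apart do the two zeros lie? Counted from the complex of the two partners the barrier in electronic energy at B3LYP-D3(BJ)/def2-SVP in the gas phase is 9.3 kcal/mol higher than counted from the separated molecules. Keep basis-set superposition in mind: with a double-zeta basis, partners that sit close use each other's basis functions, so the complex and the saddle point both come out a few kcal/mol too low relative to the separated molecules.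

Where does the step lead? The step shows a -55.5 kcal/mol reaction energy in electronic energy between the minima at the two ends of the path at ωB97M-V/def2-TZVP//B3LYP-D3(BJ)/def2-SVP in the gas phase. The step has a -47.7 kcal/mol reaction energy in electronic energy between the minima at the two ends of the path at B3LYP-D3(BJ)/def2-SVP in the gas phase.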